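`C1CC[CH:2]=[N+:7]([O-:9])C1.C/[CH:6]=[CH:4]\C(F)(F)F`

Let us begin with the ring of five reacting atoms that we draw in the middle of the board: C2, N7 and O9 from one molecule, C6 and C4 from the other. The reaction as drawn is `C1CC[CH:2]=[N+:7]([O-:9])C1.C/[CH:6]=[CH:4]\C(F)(F)F>>C[C@@H:6]1[C@H:2]2CCCC[N:7]2[O:9][C@@H:4]1C(F)(F)F`. The step drawn here, read from left to right, is a 1,3-dipolar cycloaddition of a nitrone to an alkene.

The nitrone is `[O-:9][N+:7]1=[CH:2]CCCC1`: a six-membered ring in which N7 carries the formal positive charge, holds O9 with its formal negative charge, and is joined to C2 by a double bond. C2 bears one hydrogen. The alkene is `C/[CH:6]=[CH:4]\C(F)(F)F`: C6 bears the methyl group, C4 bears the trifluoromethyl group, and the two groups stand on the same side of the double bond. On the right of the arrow we write `C[C@@H:6]1[C@H:2]2CCCC[N:7]2[O:9][C@@H:4]1C(F)(F)F`. Both formal charges are gone there. The six-membered ring is still in place, and a second ring shares the bond between C2 and N7 with it. Going round that new ring, we pass C2, C6, C4, O9 and N7. C2, C6 and C4 are now stereocentres, each drawn with a defined configuration.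

Two bonds form, C2-C6 and O9-C4. C2-N7 drops to a single bond, and C6-C4 drops to a single bond too. The transition state we follow is the exo one, with methyl as the reference group. The structures leave us with three things to ask, and we take each one where the path reaches it.

Two conventions go up on the board. The setting, unless another is named: electronic energy, B3LYP-D3(BJ)/def2-SVP, the gas phase, with a barrier measured from the complex of the two partners. The bond orders are of Wiberg's kind, in the IAO basis and the charges are IAO charges.

Now we put a finger on C2 and C6, and on O9 and C4, at a point on the climb. At 24% of the stretch of the path in which the bonds change, the electronic energy at B3LYP-D3(BJ)/def2-SVP in the gas phase is 7.7 kcal/mol above the complex of the two partners, with C2-C6 at 2.43 Å (bond order 0.15), O9-C4 at 2.34 Å (0.14).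

Where does the transition state lie? The transition state lies at 49% of the stretch of the path in which the bonds change.

How high does it stand? The calculation gives an 11.5 kcal/mol barrier at B3LYP-D3(BJ)/def2-SVP in the gas phase, in electronic energy, above the complex of the two partners. Beside it we set a 14.6 kcal/mol barrier at ωB97M-V/def2-TZVP//B3LYP-D3(BJ)/def2-SVP in the gas phase, in electronic energy, above the complex of the two partners.

How much of their change in bond order have the two forming bonds made at that saddle point? The two forming bonds have made 38% of their change in bond order at the transition state, on average: by that measure (under 40% early, over 60% late) it is early; where it lies on the way, in per cent of the stretch, is another measure. The path runs in one stage.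

We walk on along the path and look once more at C2-C6 and O9-C4. At 99% of the stretch of the path in which the bonds change, the electronic energy at B3LYP-D3(BJ)/def2-SVP in the gas phase is 16.6 kcal/mol below the complex of the two partners, with C2-C6 at 1.60 Å (bond order 0.94), O9-C4 at 1.56 Å (0.88). The path goes on beyond the point at 99% of that stretch: the energy there is still 7.7 kcal/mol above the minimum at the product end of the path. The step as a whole has a reaction energy of -24.3 kcal/mol at B3LYP-D3(BJ)/def2-SVP in the gas phase, in electronic energy, between the minima at the two ends of the path.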